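Read as drawn, the reaction `CCC(=O)[C:3]1=[C:8](C(=O)OC)[C:1](=[O:5])[C:9](=[O:7])[N:6]1C>>CCC(=O)/[C:3]([C:8](C(=O)OC)=[C:1]=[O:5])=[N:6]\C.[C-:9]#[O+:7]` carries a propanoyl group on C3, a methyl ester group on C8 and a methyl group on N6. The step drawn here, read from left to right, is a loss of carbon monoxide from a pyrrole-2,3-dione to an imidoylketene. The reactant is a five-membered ring made up of N6, C3, C8, C1 and C9. Within that ring, C1 is a ketone carbon bearing O5, and C9 is an amide carbonyl carbon bearing O7 and bonded to N6. C1 and C9 are bonded to each other, so the two ring carbonyl groups stand side by side. C3 and C8 are joined by the ring's carbon-carbon double bond; C3 is also bonded to N6, and C8 to C1. The propanoyl group and the ester group each place a carbonyl group directly on a ring carbon, and neither group changes a bond in this step. No bond forms between atoms that are unbonded in the reactant. Two ring bonds break: N6-C9 and C9-C1. In the ring, C9 is bonded to N6 and C1 alone, so these two breaks open the ring and release C9 with O7 as carbon monoxide, and C9-O7 rises to a triple bond. In the organic product, N6-C3 rises to a double bond, and C3 now bears the propanoyl group and the imine nitrogen N6 with its methyl group. C8-C3 drops to a single bond and C1-C8 rises to a double bond: C8 now bears the ester group and is joined through C1 to O5 in a ketene chain of three atoms. Counted from the reactant at its lowest located minimum: electronic energies, gas phase, geometries from B3LYP-D3(BJ)/def2-SVP throughout. Between B3LYP/def2-SVP and B3LYP-D3(BJ)/def2-SVP this step's barrier moves by -1.8 kcal/mol: from 45.9 kcal/mol to 44.1 kcal/mol. Its class, 125 steps computed alike, has a median of -0.6 kcal/mol for that change, with eight of ten from -1.1 kcal/mol to -0.2 kcal/mol: this step lies under the lower end of that span. The barrier at B3LYP/def2-SVP with the class's median added came within 0.5 kcal/mol of the barrier at B3LYP-D3(BJ)/def2-SVP in eight of ten or more of these steps: allow for as much on a next step of the class. This step's own sum, 45.3 kcal/mol, misses its barrier at B3LYP-D3(BJ)/def2-SVP by 1.2 kcal/mol: more than the allowance; taken as it is, the barrier at B3LYP/def2-SVP misses that at B3LYP-D3(BJ)/def2-SVP by 1.8 kcal/mol; this step is one of the 125 steps counted.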